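Start with the groups on the reacting atoms, as drawn: `[H]/N=[C:3](\N)[N:5](N)/[C:8](C)=[CH:2]\C>>[H]/N=[C:3](\N)[CH:2](C)/[C:8](C)=[N:5]/N`. What is called its class here: steps of two public data sets, computed anew, whose bonds form, break and change in order between the same elements and in the same pattern as this one's.

In the reactant, C3 carries three nitrogens: an imino nitrogen with its hydrogen, joined by a double bond, an amino group, and N5. That makes C3 the central carbon of a guanidine. N5 has three single bonds and no hydrogen, one to C3, one to C8 and one to an amino group of its own, so the reactant holds a nitrogen-nitrogen bond right at a reacting atom. C8 bears a methyl group and is joined to C2 by a double bond. C2 bears one hydrogen and a methyl group. N5 therefore carries an alkenyl arm with a methyl group at each end of its double bond.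

The reacting atoms run as an open chain, C3, N5, C8, C2, and the reactant has no ring. C3 and C2 stand at the two ends of that chain and share no bond. In this step, C3-C2 forms and N5-C3 breaks, while N5-C8 rises to a double bond and C8-C2 drops to a single bond. No hydrogen changes place. At the saddle point, C3, N5, C8 and C2 form a ring of four atoms.

New in the product are the carbon-carbon bond C3-C2 and the double bond N5-C8. C3 is now an amidine carbon with two nitrogens, and C2 is a saturated carbon bearing C3, C8, its methyl group and its hydrogen. N5 is the imine nitrogen of a hydrazone, still bearing its amino group.

Both barriers are electronic energies in the gas phase, counted from the minimum at the reactant end of the path, on geometries from B3LYP-D3(BJ)/def2-SVP. 59.9 kcal/mol at B3LYP/def2-SVP, 60.6 kcal/mol at B3LYP-D3(BJ)/def2-SVP: this step's barrier moves by +0.7 kcal/mol between the two. Over 196 steps of the class, computed alike, that change has a median of -0.1 kcal/mol; its middle eight tenths run from -1.3 kcal/mol to +0.7 kcal/mol: this step lies at the upper edge of that span. Between B3LYP/def2-SVP and B3LYP-D3(BJ)/def2-SVP the class's median move is small, -0.1 kcal/mol: on a next step of this class computed alike it is the allowance that counts: 1.2 kcal/mol around the barrier at B3LYP/def2-SVP with the median added, as in eight of ten or more of these steps. On this step itself 59.9 kcal/mol with the median added gives 59.8 kcal/mol, 0.8 kcal/mol from the 60.6 kcal/mol at B3LYP-D3(BJ)/def2-SVP: within that allowance; with nothing added the two barriers lie 0.7 kcal/mol apart; this step is itself among the 196 steps counted.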